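The nitro member: `[CH2:3]=[N+:5]=[N-:1].C[C:7]([N+](=O)[O-])=[CH2:2]>>C[C@@:7]1([N+](=O)[O-])[N:1]=[N:5][CH2:3][CH2:2]1`. The methoxy member: `[CH2:3]=[N+:5]=[N-:1].CO[C:7](C)=[CH2:2]>>CO[C@:7]1(C)[N:1]=[N:5][CH2:3][CH2:2]1`. Read from left to right, both reactions drawn here are of one class: each is a 1,3-dipolar cycloaddition of a diazo compound to an alkene. Common to both reactions is diazomethane, `[CH2:3]=[N+:5]=[N-:1]`, a chain of C3, N5 and N1 with a methylene end at C3. Its partner in each case is a terminal alkene, with the methylene carbon C2 double-bonded to C7, and C7 carries a methyl group. The new bonds, in both, are C3-C2 and N1-C7; no bond breaks. C3-N5 drops to a single bond, and C2-C7 drops to a single bond. The one group that differs stands on C7, a reacting atom and an end of the new bond N1-C7: a nitro group, attached through nitrogen, in the nitro member, `C[C:7]([N+](=O)[O-])=[CH2:2]`, and a methoxy group, attached through oxygen, in the methoxy member, `CO[C:7](C)=[CH2:2]`. The products are `C[C@@:7]1([N+](=O)[O-])[N:1]=[N:5][CH2:3][CH2:2]1` and `CO[C@:7]1(C)[N:1]=[N:5][CH2:3][CH2:2]1`, each holding a five-membered ring of C7, N1, N5, C3 and C2, with N1 and N5 joined by a double bond and the varied group and the methyl group both on C7.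

For either member a barrier is the height above the separated molecules; every barrier below is an electronic energy at B3LYP-D3(BJ)/def2-SVP; gaps of 1.0 kcal/mol or less are left uncalled; each structure is the one optimised in the gas phase, and the solvent model is laid on it by a single point. The nitro member comes to a barrier of 5.6 kcal/mol in the gas phase, the methoxy member to one of 19.0 kcal/mol, a gap of 13.4 kcal/mol with the nitro member as the lower. The barriers in a conductor-like polarizable continuum model of acetonitrile are 3.5 kcal/mol for the nitro member and 19.9 kcal/mol for the methoxy member: the two lie 16.4 kcal/mol apart, and the nitro member has the lower barrier. The nitro member's barrier moves by -2.1 kcal/mol from the gas phase to the conductor-like model of acetonitrile, the methoxy member's by +0.9 kcal/mol; the gap, the methoxy member's barrier less the nitro member's, goes from +13.4 kcal/mol to +16.4 kcal/mol: a move of 3.0 kcal/mol. With 120 pairs of 137 reactions of this class counted, a barrier's move has a median size of 0.8 kcal/mol, a gap's move one of 0.5 kcal/mol, and eight of ten gaps move by no more than 1.1 kcal/mol; counted over the 100 pairs whose gap is called in the gas phase: the same order in the conductor-like model of acetonitrile in 95, the other order in none, too close to call in 5; the count holds this pair too. When a further pair of the class is taken up, what the gap is in the gas phase serves as the estimate in the conductor-like model of acetonitrile, and 1.1 kcal/mol is what eight of ten keep within; a single barrier moves further, though by less than twice as much: 0.8 kcal/mol in the median against 0.5 kcal/mol; these numbers are on the change of medium alone, not on how true the continuum model is. For this pair the gap's move is 3.0 kcal/mol: beyond the 1.1 kcal/mol of eight in ten; the nitro member has the lower barrier in the gas phase and in the conductor-like model of acetonitrile alike: the order holds.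

How often such an estimate holds was counted on some computed cases of the class; for further cases it may hold less often.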